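Which atoms change their bonds in this step, and what sits on them? Begin with the drawing: `C1CC([NH2+:1][BH3-:3])C1.C[CH:2]=[O:5]>>C1CC([NH:1][BH2:3])C1.C[CH2:2][OH:5]`. The step drawn here, read from left to right, is a transfer of two hydrogens from an amine borane to a carbonyl group. N1 bears a formal positive charge and carries the cyclobutyl group, B3, H1 and one further hydrogen. B3 bears a formal negative charge and carries H3 and two further hydrogens. In the aldehyde, C2 carries a methyl group and one hydrogen, and it is double-bonded to O5. H1 passes from N1 to O5: H1-N1 breaks and H1-O5 forms. H3 passes from B3 to C2: B3-H3 breaks and H3-C2 forms. C2-O5 drops to a single bond. O5 ends as the hydroxyl oxygen of the alcohol `CCO`, and the formal charges on N1 and B3 are gone in `BNC1CCC1`. A barrier is counted from the separated molecules; the structures are the gas-phase ones throughout, and a solvent model is laid on them in single-point calculations; the barriers told here are electronic energies, all at B3LYP-D3(BJ)/def2-SVP. For this step a barrier of 8.0 kcal/mol in a conductor-like polarizable continuum model of acetonitrile stands beside one of 9.5 kcal/mol in the SMD (solvation model based on density) continuum model of acetonitrile: the change of model shifts the barrier by +1.5 kcal/mol. Across the 292 steps counted in this class, a median shift of +1.4 kcal/mol is found, and a span of +1.1 kcal/mol to +1.6 kcal/mol for eight of ten; this step, itself counted, lies within that span. If a further step of this class is in question, its barrier in the conductor-like model of acetonitrile plus 1.4 kcal/mol stands for the one in the SMD model of acetonitrile; the margin on that is 0.3 kcal/mol, the farthest that the span runs from its median; the margin speaks of the shift alone and leaves open whether either model is right. This step's barrier by the rule is 8.0 kcal/mol plus 1.4 kcal/mol, which is 9.4 kcal/mol; computed in the SMD model of acetonitrile, the barrier is 9.5 kcal/mol; the two lie 0.1 kcal/mol apart, inside the margin; with nothing added the gap would be 1.5 kcal/mol.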